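As drawn, `C/[N:6]=[N+:4](\C)[N-:8]c1c(F)c(F)c(F)c(F)c1F.C[C:9]#[CH:3]>>C[N:6]1[N:4](C)[N:8](c2c(F)c(F)c(F)c(F)c2F)[C:9](C)=[CH:3]1` carries a methyl group on each of N6 and N4, a pentafluorophenyl group on N8, a methyl group on C9 and a hydrogen atom on C3. As drawn, from left to right, this step is a 1,3-dipolar cycloaddition of an azimine to an alkyne. The azimine `C/[N:6]=[N+:4](\C)[N-:8]c1c(F)c(F)c(F)c(F)c1F` is a chain of three nitrogen atoms, N6, N4 and N8. N6 is joined to N4 by a double bond, and N4 to N8 by a single bond. N4, the central atom, has a formal positive charge and a methyl group. N8, at one end of the chain, has a formal negative charge and is bonded directly to a six-membered carbon ring. The five remaining carbons of that ring each bear a fluorine atom, so both ring carbons next to the point of attachment are fluorinated. N6, at the other end of the chain, bears its methyl group. The alkyne `[CH:3]#[C:9]C`, propyne, has its triple bond between C9 and C3. C9 is the internal carbon and bears the methyl group; C3 is the terminal carbon and bears a hydrogen atom. Two bonds form. N6-C3 forms between the methyl-bearing end of the nitrogen chain and the hydrogen-bearing alkyne carbon. N8-C9 forms between the end that bears the fluorinated ring and the methyl-bearing alkyne carbon. In the same step N6-N4 drops to a single bond and C3-C9 drops to a double bond. N4-N8 is drawn as a single bond on both sides of the arrow, and no bond is drawn as broken. The product `C[C:9]1=[CH:3][N:6](C)[N:4](C)[N:8]1c1c(F)c(F)c(F)c(F)c1F` is a neutral five-membered ring that runs N6, N4, N8, C9, C3 and closes back to N6. Its three nitrogen atoms are adjacent, each bears one substituent, and each has three single bonds, so the formal charges of the azimine are gone. Around the ring the substituents run methyl on N6, methyl on N4, pentafluorophenyl on N8, methyl on C9 and hydrogen on C3. The methyl group on C9 therefore stands next to the nitrogen that bears the fluorinated ring. At the saddle point N6, N4, N8, C9 and C3 form a ring of five atoms. At B3LYP-D3(BJ)/def2-SVP in the gas phase: electronic energies, counted from the complex of the two partners; a bond's progress is the share made of its change in Wiberg bond order between the path's two ends. 20.5 kcal/mol is the barrier, -45.0 kcal/mol the reaction energy. The saddle point has N6-C3 at 1.95 Å (bond order 0.43) and N8-C9 at 2.44 Å (bond order 0.24). At the saddle point the two forming bonds have come 32% of their way on the mean; its class, 158 steps computed alike, has a median of 30%, with eight of ten from 28% to 32%: this step lies at the upper edge of that span, within a point of its end. Up to a reaction energy of -51.5 kcal/mol, their median, these steps make up the more downhill half, with saddle points at a median of 29%; the other half at 30%: within a point of each other: in this class the two halves do not part; this step is of the less downhill half. Three classes computed alike, in the order of their median reaction energies, each with that median and with the median of how far the bonds have come at its saddle points: this step's class, 158 steps: -51.5 kcal/mol, 30%; a [2+2] cycloaddition of two ketenes to a cyclobutane-1,3-dione, 68 steps: -27.8 kcal/mol, 39%; a 1,3-dipolar cycloaddition of nitrous oxide to an alkene, 71 steps: +0.9 kcal/mol, 42%. A next step of this step's class has 2 points to allow for around the class's median: eight of ten or more of its steps keep within that. At the more reliable ωB97M-V/def2-TZVP the median reaction energy for the 1,3-dipolar cycloaddition of nitrous oxide to an alkene would be about -5 kcal/mol in place of +0.9 kcal/mol, so over half of the steps counted for it are downhill, not uphill.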